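How high is the barrier when these rings pass each other? Let us turn to the drawing.

`c1(ccc(cc1)[C@H](CC)N(CCC)c1n[n:1]([c:8](-[c:7]2[cH:2]cc(OC)c[c:5]2[CH3:6])[n:9]1)[CH3:4])C(F)(F)F`

The moving part is the bond C7-C8, which joins a benzene ring at C7 to a triazole at C8. What happens here is a turn about the bond that joins two aromatic rings, by way of the flat form. Of the four atoms beside the axis, C5 bears a methyl group, C2 bears a hydrogen, N1 bears a methyl group and N9 is bare. The benzene ring also carries a methoxy group para to C7. The remaining triazole carbon bears an amine nitrogen with a propyl group and a stereogenic carbon, and that carbon holds an ethyl group and a phenyl ring with a para trifluoromethyl group. We set this tail aside and watch the atoms around C7-C8. In the flat form C5 lines up with N9, and C2 with N1. The neural network potential OrbMol v2 gave energies and geometries. Before we open the path, we hear the forecast.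

The forecaster, given only the drawing and the motion, judged this passage the easier of the pair of flat arrangements, as it kept both methyl groups on opposite sides of the axis. The other flat form, the forecaster reasoned, pushed the methyl groups together and was far worse. Even this passage was not free, the forecaster thought, as both edges were crowded at once, with hydrogen pressing into methyl along the first and methyl meeting nitrogen along the second. The lone pair contact seemed fairly soft, and splaying of the angles at C7 and C8 promised some relief. Flattening also regained conjugation, with the methoxy group donating through the ring into the electron-poor triazole, which lowered the flat form a little. The forecaster therefore settled on a middling barrier, well below that of a typical biaryl blocked on both edges. At the start, the forecaster reasoned, both methyl groups forced a strong twist, and residual conjugation held it short of a right angle.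

Now we walk the path, atom by atom. The angle between the two ring planes goes from about 55° in the starting form to 0° at the top of the barrier and to about 55° in the final form. The torsion angle C5-C7-C8-N1 measures 180° at the top of the barrier. Where C5 passes N9, the nearest approach is H6···N9 at 2.54 Å, and on the edge where C2 faces N1, the closest contact at the top of the barrier is H2···H4 at 2.07 Å. The angle C7-C8-N9 is 126° in the starting form, 124° at the top of the barrier and 126° in the final form. C7-C8 goes from 1.47 Å in the starting form to 1.48 Å at the top of the barrier and to 1.47 Å in the final form.

Now we turn to the energy. Counting starts at the first minimum, in gas-phase electronic energy. The path crosses a 5.1 kcal/mol barrier. The path began from one initial conformer. The end lies at 0.0 kcal/mol against the start, which counts as level. The potential imitates ωB97M-V/def2-TZVPD.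

We hold the forecast against these numbers. The guess for the barrier, 6.0 kcal/mol, turned out 0.9 kcal/mol too high. On the twist at the start the forecaster said 62°, which is about 7° too wide. Only this passage was computed, not the one that brings C5 past N1.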